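`C[N+:7](=[CH2:6])[CH-:3]/[CH:9]=[C:10](/c1cc(F)cc(F)c1)[CH3:5]`

How high is the barrier for moving H5 from C5 to C6, and how far does that number differ from one level of theory to another?

The bonds to look at are H5-C6, which has to be made, and H5-C5, which has to be broken, in the step as drawn: `C[N+:7](=[CH2:6])[CH-:3]/[CH:9]=[C:10](/c1cc(F)cc(F)c1)[CH3:5]>>C[N:7]([CH3:6])/[CH:3]=[CH:9]\[C:10](c1cc(F)cc(F)c1)=[CH2:5]`.

Read the left side atom by atom. C5 is the methyl carbon on C10, and C10 also carries the difluorophenyl ring and the double bond to C9. C9 is joined to C3, the carbon with the formal negative charge. C3 is joined to N7, which has the formal positive charge and the double bond to the methylene carbon C6. On the right side, C6 has become a methyl group on a neutral N7. The drawing changes along the chain too: C5-C10 rises to a double bond, C9-C3 rises to a double bond, C10-C9 drops to a single bond and N7-C6 drops to a single bond.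

The step drawn here, read from left to right, is a [1,6] shift of hydrogen from a methyl group, cis to the dipole on the far carbon of the vinyl group, to the methylene end of a vinyl azomethine ylide, giving an N-methyl-1-aminodiene.

The saddle point and the minima on both sides were optimised at B3LYP-D3(BJ)/def2-SVP, and every other level here is a single point on those geometries. Two questions are open. How high does the saddle point stand above the reactant? And what does each of the other levels give for the same structures?

Unless the sentence names something else, read every energy as electronic energy at B3LYP-D3(BJ)/def2-SVP in the gas phase and every barrier as measured from the reactant at its lowest located minimum.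

The calculation finds a barrier that comes to 6.8 kcal/mol in electronic energy above the reactant at its lowest located minimum at B3LYP-D3(BJ)/def2-SVP in the gas phase. Between the two ends of the step stands a reaction energy that comes to -17.5 kcal/mol in electronic energy between the reactant and the product, each at its lowest located minimum at B3LYP-D3(BJ)/def2-SVP in the gas phase.

Now the single points, starting with a new functional on a small basis set. This one gives a barrier that comes to 6.3 kcal/mol in electronic energy above the reactant at its lowest located minimum at M06-2X/6-31G(d)//B3LYP-D3(BJ)/def2-SVP in the gas phase. For the two ends it yields a reaction energy that comes to -22.7 kcal/mol in electronic energy between the reactant and the product, each at its lowest located minimum at M06-2X/6-31G(d)//B3LYP-D3(BJ)/def2-SVP in the gas phase. Going from B3LYP-D3(BJ)/def2-SVP to M06-2X/6-31G(d)//B3LYP-D3(BJ)/def2-SVP, in electronic energy in the gas phase, moves the barrier, counted from the reactant at its lowest located minimum, by 0.5 kcal/mol: the two values count as about the same.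

Next comes a change of basis set alone, and with it a barrier that comes to 9.0 kcal/mol in electronic energy above the reactant at its lowest located minimum at M06-2X/def2-TZVP//B3LYP-D3(BJ)/def2-SVP in the gas phase. The two ends now stand at a reaction energy that comes to -20.7 kcal/mol in electronic energy between the reactant and the product, each at its lowest located minimum at M06-2X/def2-TZVP//B3LYP-D3(BJ)/def2-SVP in the gas phase. Going from B3LYP-D3(BJ)/def2-SVP to M06-2X/def2-TZVP//B3LYP-D3(BJ)/def2-SVP, in electronic energy in the gas phase, raises the barrier, counted from the reactant at its lowest located minimum, by 2.2 kcal/mol.

The remaining single point keeps that basis set and takes another functional, which gives a barrier that comes to 7.9 kcal/mol in electronic energy above the reactant at its lowest located minimum at ωB97M-V/def2-TZVP//B3LYP-D3(BJ)/def2-SVP in the gas phase. For the two ends, the same single points yield a reaction energy that comes to -23.3 kcal/mol in electronic energy between the reactant and the product, each at its lowest located minimum at ωB97M-V/def2-TZVP//B3LYP-D3(BJ)/def2-SVP in the gas phase.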